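`C[c:8]1[n:3][cH:2][n:9][o:4]1`

What does swapping a methyl group for a formyl group on C8 do to the price of pulling this five-membered ring apart?

The two starting rings are `C[c:8]1[n:3][cH:2][n:9][o:4]1` and `O=C[c:8]1[n:3][cH:2][n:9][o:4]1`. Both contain the same five ring atoms: C8, N3, C2, N9 and O4. The only thing changed is the group hanging on C8. The ring splits into two fragments, written out for the formyl case as `O=C[c:8]1[n:3][cH:2][n:9][o:4]1>>[N+:9]([O-:4])#[CH:2].O=C[C:8]#[N:3]`. Two ring bonds go: N3-C2 breaks, and C8-O4 breaks. C8 leaves with N3 as a nitrile that carries the varied group, and C2, N9 and O4 leave as the other fragment, `[CH:2]#[N+:9][O-:4]`, which is common to both reactions. The changed group therefore sits directly on an atom that gives up a bond, one end of C8-O4, and one atom away from N3-C2.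

That leaves several things open. How high is the climb in each case? How long is each of the two breaking bonds at the top? Where does each reaction end up in energy?

A word on conventions before any energy appears: energies are given in electronic energy at ωB97M-V/def2-TZVP//B3LYP-D3(BJ)/def2-SVP in the gas phase, unless something else is named, and a barrier is counted from the minimum at the reactant end of the path. For the climb, the calculation gives that going from the methyl member to the formyl member raises the barrier in electronic energy above the minimum at the reactant end of the path at ωB97M-V/def2-TZVP//B3LYP-D3(BJ)/def2-SVP in the gas phase by 1.1 kcal/mol, from 74.3 kcal/mol to 75.4 kcal/mol.

Now to the transition states. In each, the reacting atoms form a ring of five atoms. The group stands on C8. C8-O4 is the bond to ask about at the outset, and the calculation finds that C8-O4 at the transition state of the formyl member, 2.37 Å, is longer than that bond at the transition state of the methyl member, 2.31 Å. N3-C2 is the other bond to check, one atom removed from the change, and here the calculation finds that N3-C2 at the transition state of the formyl member, 1.94 Å, is shorter than that bond at the transition state of the methyl member, 1.99 Å.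

Distances are one view; how much of its change each bond has made is another. For that view, the bond orders are of Wiberg's kind, in the IAO basis, at B3LYP-D3(BJ)/def2-SVP. By this count, the two members are about the same in the share of its change in bond order that N3-C2 has made and the share of its change in bond order that C8-O4 has made, all at the transition state. As for the place along the path, the calculation finds that the transition state is late in both members.

Where does each step end? According to the calculation, the reaction energy in electronic energy between the minima at the two ends of the path at ωB97M-V/def2-TZVP//B3LYP-D3(BJ)/def2-SVP in the gas phase for the formyl member, 56.4 kcal/mol, is higher than that for the methyl member, 53.4 kcal/mol.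

Which C8-O4 distance at the transition state goes with the lower barrier?

In this pair the lower barrier in electronic energy above the minimum at the reactant end of the path at ωB97M-V/def2-TZVP//B3LYP-D3(BJ)/def2-SVP in the gas phase goes with the shorter C8-O4 distance at the transition state.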